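Look at the two carbons that lose their bonds to nitrogen in `CO[C@@H]1[C@@H](C)[C@:3]2(C)[N:9]=[CH:8][C@H:2]1[N:5]=[N:1]2>>CO[C@@H]1[C@@H](C)[C:3](C)=[N:9][CH:8]=[CH:2]1.[N:5]#[N:1]`: C3 carries a methyl group, and C2 carries a single hydrogen. Next door to C3 stands a ring carbon with a second methyl group and one hydrogen; next door to C2 stands a ring carbon with a methoxy group and one hydrogen. These two substituted carbons are bonded to each other and make up one of the three bridges between C3 and C2. The second bridge is N1 and N5, joined by a double bond, with N1 on C3 and N5 on C2. The third bridge is N9 and C8, also joined by a double bond, with N9 on C3 and C8 on C2; C8 bears one hydrogen.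

As drawn, from left to right, this step is a retro-Diels-Alder loss of dinitrogen from the bicyclic adduct of an azine and an alkene.

Read the reactant `CO[C@@H]1[C@@H](C)[C@:3]2(C)[N:9]=[CH:8][C@H:2]1[N:5]=[N:1]2` as a cage: each bridge has two atoms, and any two bridges, with C3 and C2, make a six-membered ring. Two bonds break, C3-N1 and N5-C2. That frees N1 and N5 as `N#N`, and the link between them, drawn double in the reactant, is drawn triple in the small molecule. What remains is `CO[C@H]1[CH:2]=[CH:8][N:9]=[C:3](C)[C@@H]1C`, a six-membered ring made of N9, C3, C2, C8 and the two substituted carbons. Inside that ring the double bonds move: C3-N9 rises to a double bond, C8-N9 drops to a single bond, and C2-C8 rises to a double bond. Every bond in the product ring was already present in the reactant, and nothing new joins atoms that were apart. One molecule goes in and two come out.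

The groups stay where they were drawn. C3 keeps its methyl group, and C2 and C8 keep their hydrogens. The methyl-bearing ring carbon now stands between C3 and the methoxy-bearing carbon, and the methoxy-bearing carbon stands next to C2. The reactant as drawn has four stereocentres; in the product the two substituted carbons remain as stereocentres, and C3 and C2 are stereocentres no longer.

A bond's progress is the share made of its change in Wiberg bond order from end to end of the path; the energies, electronic, in the gas phase, at B3LYP-D3(BJ)/def2-SVP, count from the minimum at the reactant end of the path. This step's barrier is 6.9 kcal/mol and its reaction energy -33.4 kcal/mol. The saddle point in numbers: C3-N1 1.81 Å (bond order 0.57) and N5-C2 1.83 Å (bond order 0.58). At the saddle point the two breaking bonds have come 38% of their way on the mean; its class, 376 steps computed alike, has a median of 39%, with eight of ten from 36% to 42%: this step lies inside that span. Up to a reaction energy of -35.3 kcal/mol, their median, these steps make up the more downhill half, with saddle points at a median of 38%; the other half at 39%: within a point of each other: in this class the two halves do not part; this step is of the less downhill half. Beside two other classes computed alike, from the most downhill on, each with its median reaction energy and the median of how far the bonds have come at its saddle points: this step's own class, 376 steps: -35.3 kcal/mol, 39%; 53 steps of the kind a [2+2] cycloaddition of a ketene with an alkene to a cyclobutanone: -28.4 kcal/mol, 41%; 81 steps of the kind a 1,5-electrocyclisation of a vinyldiazo compound to a 3H-pyrazole: -4.2 kcal/mol, 41%. In this step's class the bonds have come within 3 points of the class's median in eight of ten or more of the steps: so much to allow for on a next step of the class. At the more reliable ωB97M-V/def2-TZVP the median reaction energy for the 1,5-electrocyclisation of a vinyldiazo compound to a 3H-pyrazole would be about -11 kcal/mol in place of -4.2 kcal/mol.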